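`O=[c:8]1[o:9][c:3](-c2ccc(-c3cc(F)cc(F)c3)o2)[n:7][s:5]1>>O=[C:8]=[O:9].Fc1cc(F)cc(-c2ccc([C:3]#[N+:7][S-:5])o2)c1`

`COCc1ccc(-[c:3]2[n:7][s:5][c:8](=O)[o:9]2)o1>>COCc1ccc([C:3]#[N+:7][S-:5])o1.O=[C:8]=[O:9]`

Read from left to right, both reactions drawn here are of one class: each is a loss of carbon dioxide from a 1,3,4-oxathiazol-2-one to a nitrile sulfide.

Common to the 3,5-difluorophenyl member and the methoxymethyl member is a five-membered ring of the atoms C3, N7, S5, C8 and O9, in which C8 carries a carbonyl oxygen outside the ring and C3 is double-bonded to N7. In each reaction two ring bonds break, C3-O9 and S5-C8, and no bond forms between atoms that are apart in the reactant. C8 departs with O9 and the carbonyl oxygen as carbon dioxide, in which C8-O9 is drawn as a double bond. The atoms C3, N7 and S5 remain joined as the chain of the nitrile sulfide, with C3-N7 drawn as a triple bond, a formal positive charge on N7 and a formal negative charge on S5. In both reactants C3 also bears a furan ring, attached through a carbon next to the furan oxygen, and this link stays intact in the product. The other carbon next to the furan oxygen carries the one group that is changed: a 3,5-difluorophenyl ring in the 3,5-difluorophenyl member, a methoxymethyl chain in the methoxymethyl member. This group stands further off: it sits on no atom that gains or loses a bond and next to none, with the furan ring lying between it and C3.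

For either member a barrier is the height above the reactant at its lowest located minimum; both levels use one set of geometries, optimised at B3LYP-D3(BJ)/def2-SVP; the numbers compared are electronic energies in the gas phase; at 1.0 kcal/mol or less a gap counts as too close to call.

At M06-2X/def2-TZVP the calculation gives 42.8 kcal/mol for the 3,5-difluorophenyl member and 41.9 kcal/mol for the methoxymethyl member; at 0.9 kcal/mol apart the two are too close to call.

The 3,5-difluorophenyl member's barrier stands at 43.9 kcal/mol and the methoxymethyl member's at 42.6 kcal/mol at ωB97M-V/def2-TZVP; the methoxymethyl member's is the lower by 1.3 kcal/mol.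

Going from M06-2X/def2-TZVP to ωB97M-V/def2-TZVP, the barrier of the 3,5-difluorophenyl member moves by +1.1 kcal/mol, that of the methoxymethyl member by +0.7 kcal/mol; the gap, the methoxymethyl member's barrier less the 3,5-difluorophenyl member's, goes from -0.9 kcal/mol to -1.3 kcal/mol: a move of 0.4 kcal/mol.

Among 189 counted pairs that 157 reactions of the class form, the median size of a barrier's move is 1.1 kcal/mol, that of a gap's move 0.1 kcal/mol; 0.3 kcal/mol or less is the move of eight gaps in ten; among the 97 pairs with a called gap at M06-2X/def2-TZVP the order is the same at ωB97M-V/def2-TZVP for 96, the other way round for none and too close to call for 1; this pair is one of those counted.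

Where a further pair of the class comes in, the gap at M06-2X/def2-TZVP stands for the gap at ωB97M-V/def2-TZVP, give or take 0.3 kcal/mol in eight cases of ten; the barriers themselves move at least twice as far: 1.1 kcal/mol in the median against 0.1 kcal/mol; these numbers are on the change of level alone, not on how true either level is.

For this pair the gap's move is 0.4 kcal/mol: beyond the 0.3 kcal/mol that covers eight cases of ten; too close to call at M06-2X/def2-TZVP, the pair's order is called at ωB97M-V/def2-TZVP: the methoxymethyl member has the lower barrier.

How often such an estimate holds was counted on some computed cases of the class; for further cases it may hold less often.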